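`COC(=O)[C@H]1[C@H](S(C)(=O)=O)[C@H:9]2[CH:3]=[N:2][C@@H:1]1[N:5]=[N:8]2`

Take a look at the drawing with me. You have a bicyclic skeleton with a bridge of two nitrogen atoms, N5 and N8, joined by a double bond. N5 sits on C1 and N8 sits on C9. C1 also carries N2 and stands next to the ring carbon with the ester group. C9 also carries C3 and stands next to the ring carbon with the methylsulfonyl group. C3 and N2 are joined by a double bond.

Here is the step as drawn: `COC(=O)[C@H]1[C@H](S(C)(=O)=O)[C@H:9]2[CH:3]=[N:2][C@@H:1]1[N:5]=[N:8]2>>COC(=O)[C@H]1[C@H](S(C)(=O)=O)[CH:9]=[CH:3][N:2]=[CH:1]1.[N:8]#[N:5]`.

As drawn, from left to right, this step is a retro-Diels-Alder loss of dinitrogen from the bicyclic adduct of an azine and an alkene.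

What has to change? C9-N8 breaks and N5-C1 breaks, and the two bridge nitrogens leave as dinitrogen. The ring that remains has six atoms. In it, C9-C3 rises to a double bond, C1-N2 rises to a double bond, and N2-C3 drops to a single bond.

What would you expect from these structures alone? The forecaster expected one stage through one transition state. It reasoned that the forming nitrogen triple bond was an enormous driving force, best used with both bonds loosening at once. The forecaster argued that an intermediate with the bridge still attached at one end would lie far above such a path. The forecaster reasoned that the lone pair on N2 could feed into the antibonding orbital of N5-C1 and weaken it. C9-N8 should lack such donation, so N5-C1 should run ahead of C9-N8. The forecaster judged the step strongly exothermic, so the transition state should come early. It guessed a value for the barrier as well.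

Now follow the path. The level is B3LYP-D3(BJ)/def2-SVP in the gas phase and the energies are given in electronic energy, unless something else is named; a barrier is counted from the minimum at the reactant end of the path. By bond order is meant the Wiberg bond order in the IAO basis, by charge the IAO charge. Start with C9-N8 and N5-C1: at 1% of the stretch of the path in which the bonds change the electronic energy at B3LYP-D3(BJ)/def2-SVP in the gas phase is 1.5 kcal/mol above the minimum at the reactant end of the path, with C9-N8 at 1.58 Å (bond order 0.87), N5-C1 at 1.56 Å (0.88).

Where does the transition state lie? The transition state comes at 26% of the stretch of the path in which the bonds change. The blind forecast that the transition state would be early holds: judged by how far the bond changes have come at the transition state, 37% on average (under 40% early, over 60% late), the transition state is early; the per cent of the stretch says where it lies on the way, which is another measure.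

Do C9-N8 and N5-C1 change together or one after the other? At the transition state, C9-N8 and N5-C1 are about equally far along. As for the sequence, the blind forecast that N5-C1 would change before C9-N8 along the path stays open: the calculation does not settle it. The forecast that the path would run in one stage holds: along the path the bonds change in one stage.

How high is the barrier? The calculation gives a barrier in electronic energy above the minimum at the reactant end of the path at ωB97M-V/def2-TZVP//B3LYP-D3(BJ)/def2-SVP in the gas phase that comes to 10.7 kcal/mol. The path's own profile has a barrier in electronic energy above the minimum at the reactant end of the path at B3LYP-D3(BJ)/def2-SVP in the gas phase that comes to 6.9 kcal/mol. The blind forecast of 22.0 kcal/mol for the barrier in electronic energy above the minimum at the reactant end of the path at B3LYP-D3(BJ)/def2-SVP in the gas phase lies 15.1 kcal/mol over the calculated value.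

Now take C9-N8 and N5-C1 once more: at 51% of the stretch of the path in which the bonds change the electronic energy at B3LYP-D3(BJ)/def2-SVP in the gas phase is 1.6 kcal/mol below the minimum at the reactant end of the path, with C9-N8 at 2.12 Å (bond order 0.24), N5-C1 at 2.02 Å (0.27). At 51% of that stretch the path is not yet at its end: the energy there lies 35.5 kcal/mol above the minimum at the product end of the path. The step carries a reaction energy of -37.1 kcal/mol in electronic energy between the minima at the two ends of the path at B3LYP-D3(BJ)/def2-SVP in the gas phase.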